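`Cl[c:4]1o[cH:7][cH:3][cH:1]1.Fc1cc(F)cc([CH:9]=[O:5])c1`

How high is the barrier of this step, and how much does the number change from one level of theory to another?

Let us go slowly and begin with the bonds. Two bonds have to be made, C7-C9 and C4-O5, and the step as drawn is `Cl[c:4]1o[cH:7][cH:3][cH:1]1.Fc1cc(F)cc([CH:9]=[O:5])c1>>Fc1cc(F)cc([C@@H:9]2[C@@H:7]3O[C@@:4](Cl)([CH:1]=[CH:3]3)[O:5]2)c1`. Look at the left side. C4 carries the chlorine, and C4 and C7 are the two carbons next to the oxygen of the five-membered ring. C9 is the aldehyde carbon on the difluorophenyl ring, and O5 is its oxygen. So the aldehyde carbon goes to C7 and the aldehyde oxygen goes to C4, and the ring oxygen ends up as a bridge between those two carbons.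

Nothing has to break outright, but the drawing does shuffle the double bonds. C9-O5 drops to a single bond. C7-C3 and C1-C4 each drop to a single bond, and C3-C1 rises to a double bond. On the right, C4 still holds its chlorine.

The step drawn here, read from left to right, is a hetero-Diels-Alder reaction of a diene with a heterodienophile.

The saddle point of this step is exo, and at that saddle point the reacting atoms form a ring of six atoms. It was optimised, with the minima on both sides, at B3LYP-D3(BJ)/def2-SVP. Every other level you will meet here is a single point on those geometries. That leaves three open questions. How high is the barrier at the level of the geometry? What do the other levels give for the same saddle point? And how large is each shift?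

Unless the sentence names something else, read every energy as electronic energy at B3LYP-D3(BJ)/def2-SVP in the gas phase and every barrier as measured from the separated molecules. For the first question, the calculation finds a 22.6 kcal/mol barrier above the separated molecules, in electronic energy at B3LYP-D3(BJ)/def2-SVP in the gas phase.

Now the other levels, one at a time. Take the dispersion term away and the single point carries a 30.2 kcal/mol barrier above the separated molecules, in electronic energy at B3LYP/def2-SVP//B3LYP-D3(BJ)/def2-SVP in the gas phase. Put it back and change the basis set, and you have a 26.1 kcal/mol barrier above the separated molecules, in electronic energy at B3LYP-D3(BJ)/def2-TZVP//B3LYP-D3(BJ)/def2-SVP in the gas phase. The next single point brings a 22.6 kcal/mol barrier above the separated molecules, in electronic energy at M06-2X/6-311+G(d,p)//B3LYP-D3(BJ)/def2-SVP in the gas phase. The last one brings an 18.4 kcal/mol barrier above the separated molecules, in electronic energy at PBE0-D3(BJ)/def2-SVP//B3LYP-D3(BJ)/def2-SVP in the gas phase.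

What about the far end of the path, the product with its new bridge? Here the step comes with a reaction energy of 6.4 kcal/mol between the separate, relaxed molecules of the two sides, in electronic energy at B3LYP-D3(BJ)/def2-SVP in the gas phase. Taking the dispersion term away gives a reaction energy of 13.9 kcal/mol between the separate, relaxed molecules of the two sides, in electronic energy at B3LYP/def2-SVP//B3LYP-D3(BJ)/def2-SVP in the gas phase. The change of basis set gives a reaction energy of 10.7 kcal/mol between the separate, relaxed molecules of the two sides, in electronic energy at B3LYP-D3(BJ)/def2-TZVP//B3LYP-D3(BJ)/def2-SVP in the gas phase. The next single point brings a reaction energy of 0.9 kcal/mol between the separate, relaxed molecules of the two sides, in electronic energy at M06-2X/6-311+G(d,p)//B3LYP-D3(BJ)/def2-SVP in the gas phase. The last one brings a reaction energy of -1.5 kcal/mol between the separate, relaxed molecules of the two sides, in electronic energy at PBE0-D3(BJ)/def2-SVP//B3LYP-D3(BJ)/def2-SVP in the gas phase.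

Back to the barrier, then, for the third question, in the same sequence of levels. Begin with the dispersion term: at B3LYP-D3(BJ)/def2-SVP, in electronic energy, the D3(BJ) dispersion term lowers the barrier, counted from the separated molecules, by 7.6 kcal/mol. Then the basis set: going from B3LYP-D3(BJ)/def2-SVP to B3LYP-D3(BJ)/def2-TZVP//B3LYP-D3(BJ)/def2-SVP, in electronic energy in the gas phase, raises the barrier, counted from the separated molecules, by 3.5 kcal/mol. Next, going from B3LYP-D3(BJ)/def2-SVP to M06-2X/6-311+G(d,p)//B3LYP-D3(BJ)/def2-SVP, in electronic energy in the gas phase, moves the barrier, counted from the separated molecules, by 0.0 kcal/mol: the two values count as about the same. Finally, going from B3LYP-D3(BJ)/def2-SVP to PBE0-D3(BJ)/def2-SVP//B3LYP-D3(BJ)/def2-SVP, in electronic energy in the gas phase, lowers the barrier, counted from the separated molecules, by 4.2 kcal/mol.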